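`COC(=O)O[C:6]1=[CH:2][C@@H:1]([B:7](OC)OC)[CH:9]=[CH:5]1`

Two groups sit on the drawn ring of five carbons: a boron with two methoxy groups and a methyl carbonate group. The boron stands on C1, which also bears one hydrogen. C1 has two ring neighbours. One is C9, which bears only a hydrogen and is double-bonded to C5; the other is C2, which is double-bonded to C6. The methyl carbonate group is attached through oxygen to C6, and a single bond joins C6 to C5. The reaction as drawn is `COC(=O)O[C:6]1=[CH:2][C@@H:1]([B:7](OC)OC)[CH:9]=[CH:5]1>>COC(=O)O[C:6]1=[CH:5][C@H:9]([B:7](OC)OC)[CH:1]=[CH:2]1`. As drawn, from left to right, this step is a [1,5]-sigmatropic shift of a boryl group around a cyclopentadiene ring. The two sides of this step are mirror images of one molecule, which a drawing without stereo marks does not show: the step is degenerate. The bond B7-C1 breaks and a new bond B7-C9 forms. C1-C2 rises to a double bond and C9-C5 drops to a single bond; C5-C6 rises to a double bond and C6-C2 drops to a single bond.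

From these structures the forecaster pictured boron bridging C1 and C9 at the saddle point. It reasoned that the empty orbital on boron should accept density from the ring as the bond to carbon moves across. It argued that the two methoxy groups should donate lone-pair density into that orbital, and that boron should then be a weaker acceptor with a somewhat raised barrier. For the two ends of the step, the forecaster reasoned that boron on C1 and boron on C9 should each stand one carbon removed from C6. It inferred that the product should be the mirror image of the reactant, with the same bonding pattern and the stereocentre inverted. It concluded that the two minima should have identical electronic energy.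

Barriers are counted from the reactant at its lowest located minimum; unless something else is named they are given in electronic energy, in the gas phase, at ωB97M-V/def2-TZVP//B3LYP-D3(BJ)/def2-SVP. Counted in this way, the calculation arrives at a barrier of 13.7 kcal/mol in electronic energy above the reactant at its lowest located minimum at ωB97M-V/def2-TZVP//B3LYP-D3(BJ)/def2-SVP in the gas phase. The blind forecast of 18.0 kcal/mol for the barrier in electronic energy above the reactant at its lowest located minimum at ωB97M-V/def2-TZVP//B3LYP-D3(BJ)/def2-SVP in the gas phase was 4.3 kcal/mol too high.

The minimum at the reactant end of the path is a starting point of its own. From there the same saddle point carries a barrier of 14.1 kcal/mol in electronic energy above the minimum at the reactant end of the path at ωB97M-V/def2-TZVP//B3LYP-D3(BJ)/def2-SVP in the gas phase.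

On the geometries optimised at B3LYP-D3(BJ)/def2-SVP, the saddle point's and those of the minima on both sides, the barrier in electronic energy above the reactant at its lowest located minimum in the gas phase comes to 13.2 kcal/mol at B3LYP-D3(BJ)/def2-SVP, 11.4 kcal/mol at M06-2X/6-31G(d), 10.3 kcal/mol at PBE0-D3(BJ)/def2-SVP and 13.7 kcal/mol at ωB97M-V/def2-TZVP. Set against B3LYP-D3(BJ)/def2-SVP, M06-2X/6-31G(d)//B3LYP-D3(BJ)/def2-SVP lowers the barrier, counted from the reactant at its lowest located minimum, by 1.8 kcal/mol, both in electronic energy in the gas phase. Next, set against B3LYP-D3(BJ)/def2-SVP, PBE0-D3(BJ)/def2-SVP//B3LYP-D3(BJ)/def2-SVP lowers the barrier, counted from the reactant at its lowest located minimum, by 2.9 kcal/mol, both in electronic energy in the gas phase.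

Now the end of the step. The path closes with a reaction energy in electronic energy between the minima at the two ends of the path at ωB97M-V/def2-TZVP//B3LYP-D3(BJ)/def2-SVP in the gas phase that comes to 0.4 kcal/mol. The calculation also holds a reaction energy in electronic energy between the minima at the two ends of the path at B3LYP-D3(BJ)/def2-SVP in the gas phase that comes to -0.2 kcal/mol. The last figure is a reaction energy in electronic energy between the separate, relaxed molecules of the two sides at ωB97M-V/def2-TZVP//B3LYP-D3(BJ)/def2-SVP in the gas phase that comes to 0.0 kcal/mol. The blind forecast of 0.0 kcal/mol for the reaction energy in electronic energy between the separate, relaxed molecules of the two sides at ωB97M-V/def2-TZVP//B3LYP-D3(BJ)/def2-SVP in the gas phase was exactly right, which counts as a hit.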